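Take the reaction as drawn, `CC[C:1]1=[CH:4][C:7](C)(C)[S:9][CH:8]=[CH:5]1>>CC/[C:1]([CH:4]=[C:7](C)C)=[CH:5]/[CH:8]=[S:9]`, and look at the groups on the reacting atoms: C7 carries two methyl groups and is bonded to S9, while C1 carries an ethyl group. You will see that C4, C5 and C8 each bear one hydrogen. The step drawn here, read from left to right, is a six-electron ring opening of a 2H-thiopyran, in which the bond from sulfur to the saturated ring carbon breaks, to an open-chain thiocarbonyl compound with a cis middle double bond. What does the ring of the reactant hold? You can count six ring atoms: C1, C4, C7, S9, C8 and C5. Sulfur is bonded to C7 and C8, and the two double bonds of the ring are C4-C1 and C5-C8. Which bonds change? S9-C7 breaks, and the ring opens. C4-C1 and C5-C8 each drop to a single bond. What is new in the product? C7 now bears its two methyl groups and a double bond to C4. C1 bears the ethyl group, C4 and a double bond to C5. S9 stands at the end of the chain, with a double bond to C8 as its one link. Both barriers are electronic energies in the gas phase, counted from the reactant at its lowest located minimum, on geometries from B3LYP-D3(BJ)/def2-SVP. +1.2 kcal/mol: by so much this step's barrier moves from M06-2X/def2-TZVP, 29.2 kcal/mol, to ωB97M-V/def2-TZVP, 30.4 kcal/mol. Over 290 steps of the class, computed alike, that change has a median of +1.2 kcal/mol; its middle eight tenths run from +0.8 kcal/mol to +1.4 kcal/mol: this step lies inside that span. What carries over to a next step computed alike is the barrier at M06-2X/def2-TZVP plus the class's median, with an allowance of 0.4 kcal/mol, as an estimate of the barrier at ωB97M-V/def2-TZVP: no fewer than eight of ten counted steps lay within the allowance. By themselves this step's two barriers differ by 1.2 kcal/mol; the median puts the sum at 30.4 kcal/mol, a distance of 0.0 kcal/mol: within the allowance. This step is one of the 290 steps counted.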